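Notes to self on `CO[C:4]1=[CH:2]C[CH:3]=[CH:1]1.O=C/[CH:7]=[CH:8]/Cl>>CO[C:4]1=[CH:1][C@H:3]2C[C@@H:2]1[C@@H:7](C=O)[C@@H:8]2Cl`. Start with the groups. In `CO[C:4]1=[CH:2]C[CH:3]=[CH:1]1` the methoxy group sits on C4, an inner carbon of the four-carbon unit C2, C4, C1, C3, and a methylene links C2 and C3 into a five-membered ring. In `O=C/[CH:7]=[CH:8]/Cl` the aldehyde group sits on C7 and the chlorine on C8. C2-C7 forms and C3-C8 forms, which gives the bicyclic `CO[C:4]1=[CH:1][C@H:3]2C[C@@H:2]1[C@@H:7](C=O)[C@@H:8]2Cl`. C4-C1 rises to a double bond. C2-C4 drops to a single bond, C1-C3 drops to a single bond, and C7-C8 drops to a single bond. At the saddle point the reacting atoms make a ring of six, endo, with the aldehyde partner s-cis.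

The forecaster reasoned that the five-membered ring keeps the diene ready to react, so that no cost of preparing it would be paid. It reasoned that the methoxy group should push density into the diene and that the aldehyde should make the other partner a better match. The chlorine was expected to undo part of that by donating lone-pair density. For the reaction energy, the forecaster argued that trading two pi bonds for two sigma bonds should release a lot of energy, and that the neighbouring chlorine and aldehyde would trim it slightly.

Convention for what comes next: unless something else is named, an energy here is an electronic energy at ωB97M-V/def2-TZVP on geometries from B3LYP-D3(BJ)/def2-SVP in the gas phase, and a barrier is counted from the separated molecules. For this saddle point the calculation gives a 12.7 kcal/mol barrier in electronic energy above the separated molecules at ωB97M-V/def2-TZVP//B3LYP-D3(BJ)/def2-SVP in the gas phase. On the height of the climb, the blind forecast of 14.0 kcal/mol for the barrier in electronic energy above the separated molecules at ωB97M-V/def2-TZVP//B3LYP-D3(BJ)/def2-SVP in the gas phase came out 1.3 kcal/mol too high, which counts as a hit. Across the whole step I have a -33.0 kcal/mol reaction energy in electronic energy between the separate, relaxed molecules of the two sides at ωB97M-V/def2-TZVP//B3LYP-D3(BJ)/def2-SVP in the gas phase. The blind forecast of -32.0 kcal/mol for the reaction energy in electronic energy between the separate, relaxed molecules of the two sides at ωB97M-V/def2-TZVP//B3LYP-D3(BJ)/def2-SVP in the gas phase came out 1.0 kcal/mol too high, which counts as a hit.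

Now the zero of the count. With the other starting point the same saddle point shows a 15.8 kcal/mol barrier in electronic energy above the complex of the two partners at ωB97M-V/def2-TZVP//B3LYP-D3(BJ)/def2-SVP in the gas phase. At the geometry's own level, counted from the complex of the two partners the barrier in electronic energy at B3LYP-D3(BJ)/def2-SVP in the gas phase is 6.9 kcal/mol higher than counted from the separated molecules. Keep basis-set superposition in mind: with a double-zeta basis, partners that sit close use each other's basis functions, so the complex and the saddle point both come out a few kcal/mol too low relative to the separated molecules.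

Next the level, same geometries throughout: with the saddle point and the minima on both sides kept as optimised at B3LYP-D3(BJ)/def2-SVP, the barrier in electronic energy above the separated molecules in the gas phase comes to 5.1 kcal/mol at B3LYP-D3(BJ)/def2-SVP, 9.5 kcal/mol at M06-2X/6-311+G(d,p), 12.6 kcal/mol at ωB97X-D/6-311+G(d,p), 9.8 kcal/mol at ωB97X-D/def2-SVP and 12.7 kcal/mol at ωB97M-V/def2-TZVP. As shifts, going from B3LYP-D3(BJ)/def2-SVP to M06-2X/6-311+G(d,p)//B3LYP-D3(BJ)/def2-SVP, in electronic energy in the gas phase, raises the barrier, counted from the separated molecules, by 4.4 kcal/mol. Likewise, going from B3LYP-D3(BJ)/def2-SVP to ωB97X-D/def2-SVP//B3LYP-D3(BJ)/def2-SVP, in electronic energy in the gas phase, raises the barrier, counted from the separated molecules, by 4.7 kcal/mol, and going from B3LYP-D3(BJ)/def2-SVP to ωB97X-D/6-311+G(d,p)//B3LYP-D3(BJ)/def2-SVP, in electronic energy in the gas phase, raises the barrier, counted from the separated molecules, by 7.5 kcal/mol.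

Finally the medium. For toluene, going from the gas phase to the SMD (solvation model based on density) continuum model of toluene at B3LYP-D3(BJ)/def2-SVP, in electronic energy, raises the barrier, counted from the separated molecules, by 2.0 kcal/mol. For acetonitrile, going from the gas phase to a conductor-like polarizable continuum model of acetonitrile at B3LYP-D3(BJ)/def2-SVP, in electronic energy, raises the barrier, counted from the separated molecules, by 1.9 kcal/mol, and going from the gas phase to the SMD (solvation model based on density) continuum model of acetonitrile at B3LYP-D3(BJ)/def2-SVP, in electronic energy, raises the barrier, counted from the separated molecules, by 2.6 kcal/mol.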